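`C[C:1](C)=[C:7](O)/[C:3](C)=[C:4](/C)O`

The bonds to make and unmake are C4-C1, C7-C1, C7-C3 and C4-C3, in this step: `C[C:1](C)=[C:7](O)/[C:3](C)=[C:4](/C)O>>C[C:1]1(C)[C:7](O)=[C:3](C)[C:4]1(C)O`. A carbon-carbon bond forms, a carbon-carbon single bond becomes a double bond and two carbon-carbon double bonds become single bonds: this pattern the step shares with the other members of its class, steps that start from one molecule, all from a public data set, all recomputed alike. The sorting looks at the changing bonds and at which of them share an atom, at nothing beyond in the molecule; the members hold up to 10 non-hydrogen atoms.

The starting material is an open-chain diene, and its four reacting carbons run in the order C1, C7, C3, C4. C1 is one end of that chain and carries two methyl groups. It is double-bonded to C7, which carries a hydroxyl group. C7 is joined by a single bond to C3, which carries one methyl group. C3 is double-bonded to C4, the other end of the chain, and C4 carries one methyl group and a second hydroxyl group. None of the four carbons bears a hydrogen, and each hydroxyl group stands on a doubly bonded carbon, which makes both of them enol hydroxyl groups. The two ends of the diene, C1 and C4, are the carbons that have to meet. C4-C1 forms as a new single bond. C7-C1 drops to a single bond, C4-C3 drops to a single bond, and C7-C3 rises to a double bond. What is new in the product is a four-membered carbon ring, a cyclobutene. C1 is now a quaternary ring carbon with its two methyl groups, and C4 is a saturated ring carbon bearing a methyl group and a tertiary hydroxyl group. The ring double bond joins C7, with its hydroxyl group, to C3, with its methyl group.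

Barriers from the minimum at the reactant end of the path, in electronic energy, in the gas phase, on geometries optimised at B3LYP-D3(BJ)/def2-SVP. Between M06-2X/def2-TZVP and ωB97M-V/def2-TZVP this step's barrier moves by -1.4 kcal/mol: from 49.4 kcal/mol to 48.0 kcal/mol. That move has a median of -1.5 kcal/mol in its class (388 steps computed alike) and runs from -1.9 kcal/mol to -1.1 kcal/mol in eight of ten: this step lies inside that span. The barrier at ωB97M-V/def2-TZVP of a next step computed alike is estimated by its barrier at M06-2X/def2-TZVP with the class's median added, give or take 0.4 kcal/mol: of the steps counted, eight of ten or more bear that out. With nothing added this step's barriers at M06-2X/def2-TZVP and at ωB97M-V/def2-TZVP lie 1.4 kcal/mol apart; the sum with the median, 47.9 kcal/mol, is 0.1 kcal/mol off, within the allowance. This step belongs to the 388 steps counted.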